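What could the forecaster see? It could see the structures, the bonds that change, the level, the medium and what was asked. What could it not see? It could see no number of the calculation, so put yourself in that position and keep your eyes on the drawing. Here is the drawing: `Clc1ccc(/[CH:4]=[S+:7]/[O-:8])cc1.CS[CH:5]=[CH2:6]>>CS[C@H:5]1[O:8][S:7][C@H:4](c2ccc(Cl)cc2)[CH2:6]1`. The step drawn here, read from left to right, is a 1,3-dipolar cycloaddition of a sulfine (a thiocarbonyl oxide) to an alkene. Partner A is `[O-:8]/[S+:7]=[CH:4]/c1ccc(Cl)cc1`, which bears C4, S7 and O8, and partner B is `[CH2:6]=[CH:5]SC`, which bears C5 and C6.

Read the structures before anything else. In partner A, C4 carries a hydrogen and a para-chlorophenyl ring, and it is doubly bonded to S7. S7 carries the positive formal charge, and O8 on S7 carries the negative one. In partner B, C5 carries the methylthio group and C6 is the bare methylene end. Two bonds form, C4-C6 and O8-C5. C4-S7 drops to a single bond, and C6-C5 drops to a single bond. What you get is a five-membered ring of C4, C6, C5, O8 and S7, with the aryl ring still on C4 and the methylthio group still on C5.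

What would a chemist make of this with nothing but the drawing? The forecaster reasoned that the methylthio group on C5 would push electron density through the double bond onto C6. It judged C6 to be the nucleophilic end of the alkene. It thought C4 would be the electrophilic site of the dipole. It expected C4-C6 to be comparatively short at the transition state, and it expected O8-C5 to be considerably longer. It guessed a length for each. The forecaster argued that sulfines would be reactive dipoles and that this alkene would be well matched to them. It guessed a figure for the barrier from that match. The forecaster pictured one bond partly formed and the other just begun at the saddle point, and it expected an early transition state.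

Now to the calculation. Start at the saddle point, which has a single imaginary frequency of 409i cm-1. The path runs in one stage. Begin with the carbon pair: the optimised geometry has a C4-C6 distance of 2.05 Å at the transition state. The forecast of 2.15 Å for C4-C6 is 0.10 Å longer than the calculated value and counts as a hit. Now the oxygen end, where the computed structure shows an O8-C5 distance of 2.40 Å. The forecast of 2.55 Å for O8-C5 is 0.15 Å longer than the calculated value and counts as a hit. And the motion across the saddle point? Of the stretching of the two forming bonds in the imaginary mode, C4-C6 makes up 84%.

How far have the bonds come at this point? Bond orders answer that, and the bond orders are of Wiberg's kind, in the IAO basis and the charges are IAO charges, at B3LYP-D3(BJ)/def2-SVP. The two forming bonds stand at a bond order of 0.47 for C4-C6 at the transition state and a bond order of 0.23 for O8-C5. Among the bonds the partners brought with them, you find a bond order of 1.20 for C4-S7, a bond order of 1.45 for C6-C5 and a bond order of 1.13 for O8-S7. C4-C6 has covered 48% of the way to its product bond order, and O8-C5 has covered 23% of the way to its product bond order. The two forming bonds have made 35% of their change in bond order on average. The calculation assigns the pair a synchronicity of 0.64 at the transition state. The blind forecast that the transition state would be early holds: the transition state is early. As for the sequence, along the path C4-C6 changes before O8-C5.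

Which way has charge gone by then? Partner B has given up 0.20 e of charge at the transition state, and partner A has taken up 0.20 e of charge at the transition state. What do the frontier orbitals show? The gap from the HOMO of partner B to the LUMO of partner A at B3LYP-D3(BJ)/def2-SVP, 3.0 eV, is smaller than the gap from the HOMO of partner A to the LUMO of partner B at B3LYP-D3(BJ)/def2-SVP, 6.4 eV.

Now the energies, and first their convention: unless something else is named, an energy here is an electronic energy at ωB97M-V/def2-TZVP on geometries from B3LYP-D3(BJ)/def2-SVP in the gas phase, and a barrier is counted from the separated molecules. The path computed for this step runs through the exo saddle point. Bending the partners into their saddle-point shapes has a price, and the electronic distortion energy of partner A at B3LYP-D3(BJ)/def2-SVP in the gas phase, 13.2 kcal/mol, is larger than that of partner B, 7.2 kcal/mol. Set beside that stands an electronic interaction energy of -18.5 kcal/mol between the two distorted partners at the transition state at B3LYP-D3(BJ)/def2-SVP in the gas phase. Beyond the saddle point lies the finished ring, with a reaction energy of -37.6 kcal/mol in electronic energy between the separate, relaxed molecules of the two sides at ωB97M-V/def2-TZVP//B3LYP-D3(BJ)/def2-SVP in the gas phase. How high is the climb itself? The calculation gives a barrier in electronic energy above the separated molecules at ωB97M-V/def2-TZVP//B3LYP-D3(BJ)/def2-SVP in the gas phase that comes to 11.8 kcal/mol. The blind forecast of 13.0 kcal/mol for the barrier in electronic energy above the separated molecules at ωB97M-V/def2-TZVP//B3LYP-D3(BJ)/def2-SVP in the gas phase lies 1.2 kcal/mol over the calculated value and counts as a hit.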